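Let us start with what stands on the board. The reactant `FC(F)(F)c1ccc(/[CH:4]=[CH:2]/[CH:5]=[CH:7]\[CH:6]=[CH2:1])cc1` is an open chain of six carbons, C4, C2, C5, C7, C6 and C1, drawn with three double bonds: C2-C4, C7-C5 and C1-C6. C4 carries the aryl ring, and that ring has a trifluoromethyl group at the position opposite the chain. C1 is an unsubstituted methylene end. The middle double bond, C7-C5, is drawn cis, and the one next to the aryl ring is drawn trans.

Now the product, `FC(F)(F)c1ccc([C@@H:4]2[CH2:1][CH:6]=[CH:7][CH:5]=[CH:2]2)cc1`. C1 and C4 are the two ends of the chain, so a six-membered carbocycle results when they join. C1-C4 forms as the one new bond. C1-C6 drops to a single bond, C7-C5 drops to a single bond, and C2-C4 drops to a single bond. In exchange C6-C7 rises to a double bond and C5-C2 rises to a double bond. C4 ends up as a stereocentre that still bears the aryl ring, and C1 stays a methylene carbon, now inside the ring.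

We have the saddle point and the minima on both sides optimised at B3LYP-D3(BJ)/def2-SVP, and every other level is a single point on those geometries. What do we want to know? How high is the barrier at the geometry's own level? What number does each of the other levels give for this same saddle point? And which way, and by how much, does each one shift against the starting level?

Before any energy goes on the board, the convention: energies are given in electronic energy at B3LYP-D3(BJ)/def2-SVP in the gas phase, unless something else is named, and a barrier is counted from the reactant at its lowest located minimum.

For the ring closure, the calculation finds that the barrier in electronic energy above the reactant at its lowest located minimum in the gas phase, always with the saddle point and the minima on both sides as optimised at B3LYP-D3(BJ)/def2-SVP, comes to 28.0 kcal/mol at B3LYP-D3(BJ)/def2-SVP, 28.6 kcal/mol at B3LYP-D3(BJ)/def2-TZVP, 26.6 kcal/mol at PBE0-D3(BJ)/def2-SVP, 27.1 kcal/mol at PBE0-D3(BJ)/def2-TZVP, 28.7 kcal/mol at ωB97X-D/def2-SVP and 29.8 kcal/mol at ωB97X-D/def2-TZVP.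

Next, the reaction energies, level by level. We begin with a reaction energy in electronic energy between the separate, relaxed molecules of the two sides at B3LYP-D3(BJ)/def2-SVP in the gas phase that comes to -10.3 kcal/mol. The second entry is a reaction energy in electronic energy between the separate, relaxed molecules of the two sides at B3LYP-D3(BJ)/def2-TZVP//B3LYP-D3(BJ)/def2-SVP in the gas phase that comes to -7.5 kcal/mol. Then we write down a reaction energy in electronic energy between the separate, relaxed molecules of the two sides at PBE0-D3(BJ)/def2-SVP//B3LYP-D3(BJ)/def2-SVP in the gas phase that comes to -16.1 kcal/mol. Beside it stands a reaction energy in electronic energy between the separate, relaxed molecules of the two sides at PBE0-D3(BJ)/def2-TZVP//B3LYP-D3(BJ)/def2-SVP in the gas phase that comes to -13.7 kcal/mol. The fifth line is a reaction energy in electronic energy between the separate, relaxed molecules of the two sides at ωB97X-D/def2-SVP//B3LYP-D3(BJ)/def2-SVP in the gas phase that comes to -17.7 kcal/mol. The list ends with a reaction energy in electronic energy between the separate, relaxed molecules of the two sides at ωB97X-D/def2-TZVP//B3LYP-D3(BJ)/def2-SVP in the gas phase that comes to -14.6 kcal/mol.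

Now the shifts of the barrier, in the same order of levels. Going from B3LYP-D3(BJ)/def2-SVP to B3LYP-D3(BJ)/def2-TZVP//B3LYP-D3(BJ)/def2-SVP, in electronic energy in the gas phase, moves the barrier, counted from the reactant at its lowest located minimum, by 0.5 kcal/mol, which counts as about the same. Going from B3LYP-D3(BJ)/def2-SVP to PBE0-D3(BJ)/def2-SVP//B3LYP-D3(BJ)/def2-SVP, in electronic energy in the gas phase, lowers the barrier, counted from the reactant at its lowest located minimum, by 1.4 kcal/mol. Going from B3LYP-D3(BJ)/def2-SVP to PBE0-D3(BJ)/def2-TZVP//B3LYP-D3(BJ)/def2-SVP, in electronic energy in the gas phase, moves the barrier, counted from the reactant at its lowest located minimum, by 1.0 kcal/mol, which counts as about the same. Going from B3LYP-D3(BJ)/def2-SVP to ωB97X-D/def2-SVP//B3LYP-D3(BJ)/def2-SVP, in electronic energy in the gas phase, moves the barrier, counted from the reactant at its lowest located minimum, by 0.7 kcal/mol, which counts as about the same. Going from B3LYP-D3(BJ)/def2-SVP to ωB97X-D/def2-TZVP//B3LYP-D3(BJ)/def2-SVP, in electronic energy in the gas phase, raises the barrier, counted from the reactant at its lowest located minimum, by 1.7 kcal/mol.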